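Question: when one set of optimised structures serves every level of theory, how far does the barrier of the step below differ from level to level?

In `CC[c:5]1[cH:4][cH:3][cH:7]o1` the ring carbon C5 carries the ethyl group and stands next to the ring oxygen, while C7, the carbon on the other side of that oxygen, carries a hydrogen. C4 is bonded to C5, and C3 is bonded to C7. In `N#Cc1cccc([CH:2]=[O:1])c1` the aldehyde carbon C2 carries a hydrogen, the doubly bonded O1 and a benzene ring with a cyano group in the meta position. The reaction as drawn is `CC[c:5]1o[cH:7][cH:3][cH:4]1.N#Cc1cccc([CH:2]=[O:1])c1>>CC[C@@:5]12O[C@@H:7]([CH:3]=[CH:4]1)[C@@H:2](c1cccc(C#N)c1)[O:1]2`.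

The step drawn here, read from left to right, is a hetero-Diels-Alder reaction of a diene with a heterodienophile.

Two bonds form, C7-C2 and C5-O1. C2-O1 drops to a single bond, C7-C3 and C4-C5 drop to single bonds, and C3-C4 rises to a double bond. At the saddle point the reacting atoms form a ring of six atoms, and its shape is endo. The saddle point and the minima on both sides were optimised at B3LYP-D3(BJ)/def2-SVP, and every other level is a single point on those structures. What does each of the other levels do to the barrier of this one saddle point, and what reaction energy does each give?

Unless something else is named, barriers are counted from the separated molecules and given in electronic energy, in the gas phase, at B3LYP-D3(BJ)/def2-SVP.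

Begin with the three levels that carry another basis set. For the first of them, with B3LYP-D3(BJ)/def2-SVP as the reference, B3LYP/6-31G(d)//B3LYP-D3(BJ)/def2-SVP gives a barrier, counted from the separated molecules, that is 6.9 kcal/mol higher, in electronic energy in the gas phase (this shift includes the effect of dropping the dispersion correction). For the second, with B3LYP-D3(BJ)/def2-SVP as the reference, B3LYP-D3(BJ)/6-31G(d)//B3LYP-D3(BJ)/def2-SVP gives a barrier, counted from the separated molecules, that is 1.4 kcal/mol lower, in electronic energy in the gas phase. For the third, with B3LYP-D3(BJ)/def2-SVP as the reference, B3LYP-D3(BJ)/def2-TZVP//B3LYP-D3(BJ)/def2-SVP gives a barrier, counted from the separated molecules, that is 3.3 kcal/mol higher, in electronic energy in the gas phase.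

Now come the two levels that keep the basis set and carry another functional. For the first of these, with B3LYP-D3(BJ)/def2-SVP as the reference, PBE0-D3(BJ)/def2-SVP//B3LYP-D3(BJ)/def2-SVP gives a barrier, counted from the separated molecules, that is 4.3 kcal/mol lower, in electronic energy in the gas phase. For the second, with B3LYP-D3(BJ)/def2-SVP as the reference, ωB97X-D/def2-SVP//B3LYP-D3(BJ)/def2-SVP moves the barrier, counted from the separated molecules, by no more than 0.3 kcal/mol, in electronic energy in the gas phase: the two values count as about the same.

What are the barriers themselves? Level by level, with the geometry's own level in front, the barrier in electronic energy above the separated molecules in the gas phase, always with the saddle point and the minima on both sides as optimised at B3LYP-D3(BJ)/def2-SVP, comes to 19.5 kcal/mol at B3LYP-D3(BJ)/def2-SVP, 26.4 kcal/mol at B3LYP/6-31G(d), 18.1 kcal/mol at B3LYP-D3(BJ)/6-31G(d), 22.8 kcal/mol at B3LYP-D3(BJ)/def2-TZVP, 15.2 kcal/mol at PBE0-D3(BJ)/def2-SVP and 19.8 kcal/mol at ωB97X-D/def2-SVP.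

The other end of the step is the product `CC[C@:5]12[CH:4]=[CH:3][C@H:7](O1)[C@@H:2](c1cccc(C#N)c1)[O:1]2`, in which C5 carries the ethyl group and O1, and C7 carries C2. What energy separates it from the two starting molecules? The geometry's own level gives a 5.3 kcal/mol reaction energy at B3LYP-D3(BJ)/def2-SVP in the gas phase, in electronic energy, between the separate, relaxed molecules of the two sides. The first of the levels with another basis set gives a 12.4 kcal/mol reaction energy at B3LYP/6-31G(d)//B3LYP-D3(BJ)/def2-SVP in the gas phase, in electronic energy, between the separate, relaxed molecules of the two sides. The second of them gives a 3.8 kcal/mol reaction energy at B3LYP-D3(BJ)/6-31G(d)//B3LYP-D3(BJ)/def2-SVP in the gas phase, in electronic energy, between the separate, relaxed molecules of the two sides. The third gives a 10.0 kcal/mol reaction energy at B3LYP-D3(BJ)/def2-TZVP//B3LYP-D3(BJ)/def2-SVP in the gas phase, in electronic energy, between the separate, relaxed molecules of the two sides. Of the two levels with another functional, the first gives a -2.7 kcal/mol reaction energy at PBE0-D3(BJ)/def2-SVP//B3LYP-D3(BJ)/def2-SVP in the gas phase, in electronic energy, between the separate, relaxed molecules of the two sides. The second gives a 0.5 kcal/mol reaction energy at ωB97X-D/def2-SVP//B3LYP-D3(BJ)/def2-SVP in the gas phase, in electronic energy, between the separate, relaxed molecules of the two sides. Outside that comparison, ωB97M-V/def2-TZVP, which benchmarks usually find more accurate, gives this step a barrier of 19.9 kcal/mol and a reaction energy of +0.1 kcal/mol on the same geometries.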